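The ring of reacting atoms at the saddle point has four members, and they are the four labelled atoms of this step: `C[C:4](C)(O[C:1](O)=[O:6])[C:9](N)=O>>C[C:4]1(C)O[C@:1]1(O)[O:6][C:9](N)=O`. A carbon-carbon bond forms, a carbon-oxygen bond forms, a carbon-carbon bond breaks and a carbon-oxygen double bond becomes a single bond: this pattern the step shares with the other members of its class, steps that start from one molecule, all from two public data sets, all recomputed at one level. The sorting looks at the changing bonds and at which of them share an atom, at nothing beyond in the molecule; the members hold up to 10 non-hydrogen atoms.

The reactant is a single open-chain molecule, a monoester of carbonic acid. C4 bears two methyl groups, the ester oxygen and C9, and it carries no hydrogen. C9 is the carbon of a primary amide group, with its amino group and its carbonyl oxygen. The ester oxygen links C4 to C1, the carbonic acid carbon, which bears a hydroxyl group and the doubly bonded O6. At the saddle point the ring runs C4, C1, O6, C9. In the reactant two of its sides are bonds, C4-C9 and C1-O6; C4 and C1 are linked through the ester oxygen, and O6 and C9 share no bond.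

Two bonds form and one breaks. C4-C1 forms, joining two carbons that the drawn reactant holds one oxygen apart. C9-O6 forms, and C4-C9 breaks, which gives the amide carbon an oxygen in place of C4. C1-O6 drops to a single bond. New in the product is a three-membered ring, an epoxide made of C4, C1 and the former ester oxygen. C1 is now a stereocentre bearing the hydroxyl group and O6, and through O6 it carries a carbamate group built on C9.

The two barriers told here count from the minimum at the reactant end of the path; in this class one molecule passes through the saddle point; all at B3LYP-D3(BJ)/def2-SVP in the gas phase, the geometries and harmonic frequencies too. The energy that vibrations keep at absolute zero, the zero-point energy, differs between starting point and saddle point: that difference is added to the electronic barrier. In electronic energy the barrier is 95.2 kcal/mol, with zero-point energy 91.9 kcal/mol: this step's correction comes to -3.3 kcal/mol. -2.3 kcal/mol is the median correction over 118 of the class's steps, and -3.8 kcal/mol to -1.5 kcal/mol holds four in five of them; the step told here lies inside that range. With only the electronic barrier of a further step in hand: take off 2.3 kcal/mol, keep 1.5 kcal/mol as margin; at least four of five counted steps lay inside. 95.2 kcal/mol less 2.3 kcal/mol leaves 92.9 kcal/mol; computed: 91.9 kcal/mol; the gap, 1.0 kcal/mol, lies inside the margin.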